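`c1ccc([C:6]#[N+:5][CH2-:1])cc1.[CH2:9]=[O:7]>>c1ccc([C:6]2=[N:5][CH2:1][O:7][CH2:9]2)cc1`

`c1ccc([C:6]#[N+:5][CH2-:1])cc1.C[CH:9]=[O:7]>>C[C@@H:9]1[C:6](c2ccccc2)=[N:5][CH2:1][O:7]1`

The pair shown is made of two reactions of a single class: each time, from left to right as drawn, a 1,3-dipolar cycloaddition of a nitrile ylide to a carbonyl group.

Both reactions start from the same nitrile ylide: a phenyl ring on C6, C6 triple-bonded to N5, which bears the plus charge, and N5 joined to the methylene end C1, which bears the minus charge. That ylide is one of the two molecules on the left-hand side of each reaction. The other is a carbonyl compound with carbon C9 double-bonded to oxygen O7: formaldehyde in the hydrogen member, acetaldehyde in the methyl member. The right-hand side of each reaction is one molecule, a five-membered ring running C6, N5, C1, O7, C9, with no formal charges. The ring has two bonds that the left-hand side lacks: C6-C9 and C1-O7. No bond is gone outright. C9-O7 drops to a single bond, and the carbon-nitrogen triple bond is drawn as a double bond in the ring. The one group that changes stands on C9, an atom whose bonds change: the hydrogen member has a hydrogen there, the methyl member a methyl group. On the left-hand side that atom is the carbonyl carbon; on the right-hand side it is the ring carbon bonded to C6 and O7.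

Neither the level nor the medium changes: each number is a reaction energy at B3LYP-D3(BJ)/def2-SVP in the gas phase; one definition serves both members: right-hand side less left-hand side, taken between the separate, relaxed molecules of the two sides; lower means more negative or less positive, and a lower member is named only where the two differ by more than 1.0 kcal/mol; the same structures, optimised at B3LYP-D3(BJ)/def2-SVP, are used for both kinds of energy, and the harmonic frequencies come from that level; free energy is meant at 298.15 K, with each molecule as an ideal gas at 1 atm; two molecules end as one in both reactions: translation and rotation are given up for vibration, a loss of entropy that the free energy counts and the electronic energy does not.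

The hydrogen member's reaction energy in electronic energy amounts to -61.5 kcal/mol, the methyl member's to -56.2 kcal/mol: the hydrogen member is lower in reaction energy by 5.3 kcal/mol.

In free energy the hydrogen member shows a reaction energy of -42.8 kcal/mol, the methyl member one of -36.3 kcal/mol: the hydrogen member is lower in reaction energy by 6.5 kcal/mol.

The difference, the methyl member's reaction energy less the hydrogen member's, is itself a reaction energy: that of a formal exchange, the methyl member's reaction run forwards and the hydrogen member's run backwards.

From electronic energy to free energy, +18.7 kcal/mol is the shift of the hydrogen member's reaction energy and +19.9 kcal/mol that of the methyl member's; that takes the difference from +5.3 kcal/mol to +6.5 kcal/mol: a change of 1.2 kcal/mol.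

In this class, where 38 pairs of 39 reactions are counted, this change of the kind of energy shifts a reaction energy by 19.7 kcal/mol and the difference within a pair by 0.6 kcal/mol, median sizes; in eight pairs out of ten the difference changes by at most 0.8 kcal/mol; ranking is possible in electronic energy for 26 pairs: in free energy the ranking comes out the same in 20, opposite in none, too close to call in 6; this pair is one of the pairs counted for the class.

Looking ahead to the next pair of this class, take the difference in free energy to be its value in electronic energy: within 0.8 kcal/mol of that value eight times out of ten; of the 26 ranked pairs the ranking survives in 20; a difference changes by 0.6 kcal/mol in the median, a reaction energy on its own shifts by 19.7 kcal/mol: at least twice as much; the accuracy of the harmonic treatment is not what these counts test.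

Held against that rule, this pair's difference changes by 1.2 kcal/mol, outside the rule's 0.8 kcal/mol; and the hydrogen member keeps the lower reaction energy from electronic energy to free energy.

How often such an estimate holds was counted on some computed cases of the class; for further cases it may hold less often.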